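Question: in the step `COC(=O)[C:1]1=[CH:9][C@@H:11]2[O:5][C:4](=O)[C@H:10]1[CH:8]=[C:3]2CO>>COC(=O)[c:1]1[cH:9][cH:11][c:3](CO)[cH:8][cH:10]1.O=[C:4]=[O:5]`, which bonds change between which atoms, and what barrier does the step carry? The reacting atoms C10 and C11 are the two bridgeheads of the reactant, and each bears one hydrogen. C10 is bonded to the lactone carbonyl carbon C4, and its neighbour C1 carries the methyl ester group. C11 is bonded to the lactone oxygen O5, and its neighbour C3 carries the hydroxymethyl group. Three two-atom bridges run between C10 and C11: the lactone unit C4 and O5, the alkene carbons C1 and C9, and the alkene carbons C8 and C3. The step drawn here, read from left to right, is a retro-Diels-Alder loss of carbon dioxide from the bicyclic adduct of a 2-pyrone and an alkyne. C10-C4 breaks, and C11-O5 breaks in the same step. The departing unit holds C4 and O5, and O5-C4 rises to a double bond, which gives carbon dioxide, `O=[C:4]=[O:5]`, with C4 as its central carbon. C10-C1, C10-C8, C9-C11 and C11-C3 gain double-bond character. C1-C9 and C8-C3, drawn double in the reactant, are bonds of the new ring. That ring in `COC(=O)[c:1]1[cH:9][cH:11][c:3](CO)[cH:8][cH:10]1` is a six-membered benzene ring, with C10 and C11 now ring carbons bearing one hydrogen each, and the ester group on C1 para to the hydroxymethyl group on C3. Counted from the reactant at its lowest located minimum: electronic energies, gas phase, geometries from B3LYP-D3(BJ)/def2-SVP throughout. This step's barrier is 21.0 kcal/mol at M06-2X/def2-TZVP and 20.5 kcal/mol at ωB97M-V/def2-TZVP: it moves by -0.5 kcal/mol. The 357 steps of its class computed alike show -0.4 kcal/mol in the median for that change, eight of ten between -0.7 kcal/mol and -0.1 kcal/mol: this step lies inside that span. For a next step of this class computed alike, add the class's median to its barrier at M06-2X/def2-TZVP and allow 0.3 kcal/mol either way for the barrier at ωB97M-V/def2-TZVP: of the steps counted, eight of ten or more bear that out. If nothing is added, this step's barrier at M06-2X/def2-TZVP is 0.5 kcal/mol off the one at ωB97M-V/def2-TZVP; the class's median added gives a sum of 20.6 kcal/mol, 0.1 kcal/mol away: within the allowance. The 357 steps counted include this step.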